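Frontier orbital energies are the entry point to the step `o1[cH:3][cH:9][cH:2][cH:8]1.C1CC1[C:4](C1CC1)=[S:5]>>C1CC1[C:4]1(C2CC2)[C@H:3]2O[C@H:8]([CH:2]=[CH:9]2)[S:5]1`. Partner A is `[cH:2]1[cH:9][cH:3]o[cH:8]1`, which bears C2, C3, C8 and C9, and partner B is `[S:5]=[C:4](C1CC1)C1CC1`, which bears C4 and S5. The level is ωB97M-V/def2-TZVP//B3LYP-D3(BJ)/def2-SVP in the gas phase, the energies are given in electronic energy and a barrier is counted from the separated molecules, unless something else is named. Partner A has the HOMO of partner A at -6.4 eV at B3LYP-D3(BJ)/def2-SVP and the LUMO of partner A at 0.2 eV at B3LYP-D3(BJ)/def2-SVP. Partner B has the HOMO of partner B at -5.9 eV at B3LYP-D3(BJ)/def2-SVP and the LUMO of partner B at -1.8 eV at B3LYP-D3(BJ)/def2-SVP. Which pairing of an occupied with an empty orbital has the narrower gap? The gap from the HOMO of partner A to the LUMO of partner B at B3LYP-D3(BJ)/def2-SVP, 4.6 eV, is smaller than the gap from the HOMO of partner B to the LUMO of partner A at B3LYP-D3(BJ)/def2-SVP, 6.1 eV.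

The step drawn here, read from left to right, is a hetero-Diels-Alder reaction of a diene with a thiocarbonyl compound.

The drawn structures show what has to change. C3 and C8 are the two ring carbons bonded to oxygen, and C4 carries two cyclopropyl rings. Two bonds form, C3-C4 and C8-S5, so the carbon and sulfur of the thiocarbonyl group bridge C3 and C8. The oxygen stays bonded to both of these carbons. C3-C9 and C2-C8 drop to single bonds, C9-C2 rises to a double bond, and C4-S5 drops to a single bond. How far have these changes come at the transition state, and which partner gives electrons?

The optimised saddle point has 2.01 Å for C3-C4 and 2.46 Å for C8-S5 at the transition state. For comparison, the path ends with a C3-C4 distance of 1.59 Å at the product end of the path and a C8-S5 distance of 1.92 Å. By bond order is meant the Wiberg bond order in the IAO basis, by charge the IAO charge, at B3LYP-D3(BJ)/def2-SVP. The two new bonds carry a bond order of 0.51 for C3-C4 at the transition state and a bond order of 0.38 for C8-S5. C3-C4 has covered 56% of the way to its product bond order, and C8-S5 has covered 43% of the way to its product bond order. The two forming bonds have made 49% of their change in bond order on average. Within the ring of partner A, the structure has a bond order of 1.57 for C9-C2, a bond order of 1.24 for C3-C9 and a bond order of 1.29 for C2-C8. The thiocarbonyl group of partner B shows a bond order of 1.32 for C4-S5. This is a central transition state. The path has a single stage, with a synchronicity of 0.87 at the transition state. As for the electrons, partner A has given up 0.22 e of charge at the transition state, and partner B has taken up 0.22 e of charge at the transition state.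

How high is the climb to this point? The calculation gives a 16.4 kcal/mol barrier at ωB97M-V/def2-TZVP//B3LYP-D3(BJ)/def2-SVP in the gas phase, in electronic energy, above the separated molecules. What does it cost to bend each partner into shape? The electronic distortion energy of partner A at B3LYP-D3(BJ)/def2-SVP in the gas phase, 19.9 kcal/mol, is larger than that of partner B, 16.3 kcal/mol. Against this cost stands an electronic interaction energy of -22.4 kcal/mol between the two distorted partners at the transition state at B3LYP-D3(BJ)/def2-SVP in the gas phase. The 19.9 kcal/mol of electronic energy to distort partner A, the 16.3 kcal/mol of electronic energy to distort partner B and the electronic interaction energy of -22.4 kcal/mol between them add up to the barrier of 13.8 kcal/mol in electronic energy above the separated molecules at B3LYP-D3(BJ)/def2-SVP in the gas phase. Where does the step end? The calculation puts its end at a reaction energy of -4.9 kcal/mol at ωB97M-V/def2-TZVP//B3LYP-D3(BJ)/def2-SVP in the gas phase, in electronic energy, between the separate, relaxed molecules of the two sides.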